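One bond has to be made in `Fc1c(F)c(F)c(-c2cn[c:6]([N:8]=[N+:1]=[N-:2])[n:3]c2)c(F)c1F>>Fc1c(F)c(F)c(-c2cn[c:6]3[n:8][n:1][n:2][n:3]3c2)c(F)c1F`: N3-N2, and none is drawn as broken. As drawn, from left to right, this step is an azide-tetrazole ring closure.

The reactant is built on a pyrimidine, a six-membered ring with two nitrogens. One of these nitrogens is N3, the other carries no label, and both are bonded to C6. C6 also carries the azide group, a chain of three nitrogens attached through N8. As drawn, C6-N8 is a single bond, N8 is double-bonded to N1, and N1 is double-bonded to N2. N1 bears a plus charge and N2 a minus charge. N2 is the end of the chain and is bonded to N1 alone. N3 has two neighbours in the reactant, C6 and a ring carbon bearing one hydrogen.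

The ring carbon opposite C6 carries a pentafluorophenyl group, a benzene ring with fluorine on each of its five free positions. The two ring carbons beside it each bear one hydrogen. This group is bonded to none of the reacting atoms, and it stands in the same place in the product.

The product has a new five-membered ring fused to the six-membered ring. The new ring is made up of C6, N8, N1, N2 and N3, and the two rings share the bond between C6 and N3. N2 now bears N1 and N3, N3 has three ring bonds, and C6-N8 gains double-bond character. The drawing of the product has no formal charges.

Both barriers are electronic energies in the gas phase, counted from the reactant at its lowest located minimum, on geometries from B3LYP-D3(BJ)/def2-SVP. This step's barrier is 25.8 kcal/mol at B3LYP/def2-SVP and 25.2 kcal/mol at B3LYP-D3(BJ)/def2-SVP: it moves by -0.6 kcal/mol. Over 355 steps of the class, computed alike, that change has a median of -0.6 kcal/mol; its middle eight tenths run from -1.0 kcal/mol to -0.5 kcal/mol: this step lies inside that span. For a next step of this class computed alike: add the class's median to the barrier at B3LYP/def2-SVP and allow for 0.4 kcal/mol: so near the sum came to the barrier at B3LYP-D3(BJ)/def2-SVP in eight of ten or more of these steps. For this step the sum is 25.2 kcal/mol and the barrier at B3LYP-D3(BJ)/def2-SVP 25.2 kcal/mol: 0.0 kcal/mol apart, within the allowance.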